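`C[Si](C)(C)[C:11]1=[CH:6][CH2:9][CH:8]=[CH:2][CH2:7]1`

What does the loss of H9 and H7 from `C[Si](C)(C)[C:11]1=[CH:6][CH2:9][CH:8]=[CH:2][CH2:7]1` to give `C[Si](C)(C)c1ccccc1` and `[H][H]` cost, and what does its transition state look like?

The forecaster reasoned that H7 on C7 and H9 on C9 would leave the ring in a single concerted pericyclic event. It thought of the step as the reverse of adding dihydrogen across the ring. The drawing shows a ring of six atoms with the trimethylsilyl group on C11, and C7 is joined to C11. H9-H7 forms, while H9-C9 and C7-H7 break.

The forecaster judged that the trimethylsilyl group would barely perturb the barrier or the geometry. The forecaster reasoned that its one effect would be a slight asymmetry. The forecaster took C7-H7 to be very slightly weaker than H9-C9 because of the bond from C7 to the silyl-bearing C11, probably mistakenly, since a radical at C9 would spread onto C11 and one at C7 would not; on that premise, C7-H7 should be a touch more stretched at the transition state. Apart from that, the two breaking bonds should be stretched alike. The forecaster argued that the cost of the climb would come from two strong bonds to hydrogen being substantially broken before the aromatization energy and H9-H7 are realized. The forecaster mistakenly thought that the ring would also have to flatten from a boat-like shape, when such a ring is essentially planar and must fold into a boat to bring H7 and H9 together. The forecaster concluded that the cyclic array would keep the bond changes balanced and the transition state central, even for a strongly exergonic step.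

Energies come next: barriers are counted from the reactant at its lowest located minimum; unless something else is named they are given in free energy (harmonic, 1 atm), in the gas phase, at ωB97M-V/def2-TZVP//B3LYP-D3(BJ)/def2-SVP. For the whole step the calculation gives a -12.8 kcal/mol reaction energy in free energy (harmonic, 1 atm) between the separate, relaxed molecules of the two sides at ωB97M-V/def2-TZVP//B3LYP-D3(BJ)/def2-SVP in the gas phase. The computed climb is a barrier in free energy (harmonic, 1 atm) above the reactant at its lowest located minimum at ωB97M-V/def2-TZVP//B3LYP-D3(BJ)/def2-SVP in the gas phase that comes to 44.1 kcal/mol. The blind forecast of 44.0 kcal/mol for the barrier in free energy (harmonic, 1 atm) above the reactant at its lowest located minimum at ωB97M-V/def2-TZVP//B3LYP-D3(BJ)/def2-SVP in the gas phase lies 0.1 kcal/mol under the calculated value and counts as a hit.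

The saddle point has a single imaginary frequency of 1421i cm-1. Of the stretching of the three forming and breaking bonds in the imaginary mode, H9-H7 makes up 46%. In the same motion, of the stretching of the three forming and breaking bonds in the imaginary mode, H9-C9 makes up 26%, and of the stretching of the three forming and breaking bonds in the imaginary mode, C7-H7 makes up 28%.

Now the geometry. One breaking bond goes from H9-C9 measuring 1.11 Å at the reactant end of the path to H9-C9 measuring 1.50 Å at the transition state. The forecast of 1.49 Å for H9-C9 is 0.01 Å shorter than the calculated value and counts as a hit. Its partner goes from C7-H7 measuring 1.11 Å at the reactant end of the path to C7-H7 measuring 1.50 Å at the transition state. The forecast of 1.52 Å for C7-H7 is 0.02 Å longer than the calculated value and counts as a hit. The bond being made shows H9-H7 measuring 1.03 Å, against H9-H7 measuring 0.76 Å at the product end of the path.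

For the electronic side of the change, by bond order is meant the Wiberg bond order in the IAO basis, by charge the IAO charge, at B3LYP-D3(BJ)/def2-SVP. The optimised saddle point has a bond order of 0.43 for H9-H7 at the transition state, a bond order of 0.45 for H9-C9 and a bond order of 0.46 for C7-H7. On the side of C9 the ring shows a bond order of 1.19 for C9-C6 and a bond order of 1.20 for C9-C8. On the side of C7 it shows a bond order of 1.17 for C11-C7 and a bond order of 1.20 for C7-C2. The remaining pair of ring bonds shows a bond order of 1.68 for C6-C11 and a bond order of 1.70 for C2-C8.

On the departing hydrogens the charges run from 0.13 e on H9 at the reactant end of the path to 0.03 e on H9 at the transition state, and from 0.13 e on H7 at the reactant end of the path to 0.03 e on H7 at the transition state. On the carbons that bear them the charges run from -0.25 e on C9 at the reactant end of the path to -0.16 e on C9 at the transition state, and from -0.24 e on C7 at the reactant end of the path to -0.15 e on C7 at the transition state.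

What remains is the look of the transition state. Along the path the bonds change in one stage, and along the path H9-C9 and C7-H7 change together. H9-H7 has made 43% of its change in bond order at the transition state. H9-C9 has made 51% of its change in bond order, and C7-H7 has made 50% of its change in bond order. The balance among the changing bonds comes out as a synchronicity of 0.95 at the transition state. The three forming and breaking bonds have made 48% of their change in bond order on average at the transition state. The blind forecast that the transition state would be central holds: the transition state is central.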